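Which bonds have to be made and broken in `CS[C:6]([O:7][CH2:9][C:8](C1CC1)=[CH2:3])=[S:4]>>CS[C:6](=[O:7])[S:4][CH2:3][C:8](C1CC1)=[CH2:9]`?

The step drawn here, read from left to right, is a [3,3] rearrangement of an O-allylic thiono compound to the S-allylic thiolo compound, drawn as one step.

S4-C3 forms and O7-C9 breaks. The reactant, `[CH2:3]=[C:8]([CH2:9][O:7][C:6](=[S:4])SC)C1CC1`, is built around C6, which carries a methylsulfanyl group, a double bond to S4 and a single bond to O7. O7 is joined to the methylene carbon C9, C9 to C8, and C8 by a double bond to the methylene end C3. C8 also bears a cyclopropyl group, a ring of three carbons. The product, `[CH2:9]=[C:8]([CH2:3][S:4][C:6](=[O:7])SC)C1CC1`, is the isomer in which S4 carries that chain through C3. There C6-O7 rises to a double bond and S4-C6 drops to a single bond. C6 is then a carbonyl carbon bound to two sulfur atoms, and O7 is bound to C6 alone. Along the chain, C9-C8 rises to a double bond and C8-C3 drops to a single bond. C9 is now the methylene end, and C3 is a methylene carbon between S4 and C8.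

A reaction energy is the difference between the reactant and the product, each at its lowest located minimum; one set of geometries, optimised at B3LYP-D3(BJ)/def2-SVP, serves both levels; the energies are electronic, in the gas phase. This step's reaction energy reads -11.9 kcal/mol at B3LYP-D3(BJ)/def2-SVP and -14.4 kcal/mol at B3LYP-D3(BJ)/def2-TZVP: a shift of -2.5 kcal/mol. Over 367 counted steps of this class, shifts run from -2.7 kcal/mol to -1.8 kcal/mol in eight cases of ten, with a median of -2.3 kcal/mol; among those counted, this step lies inside that span. On a further step of the class, take 2.3 kcal/mol off the value at B3LYP-D3(BJ)/def2-SVP, and the result estimates that step's reaction energy at B3LYP-D3(BJ)/def2-TZVP, allowing 0.5 kcal/mol, that span's farthest reach from its median; it is the shift's spread that the margin measures: how near either level comes to the true value is another matter. On this step: -11.9 kcal/mol less 2.3 kcal/mol gives -14.2 kcal/mol; the calculation at B3LYP-D3(BJ)/def2-TZVP has -14.4 kcal/mol; the difference, 0.2 kcal/mol, is inside the margin; the rule aside, 2.5 kcal/mol separates the value at B3LYP-D3(BJ)/def2-SVP from the value at B3LYP-D3(BJ)/def2-TZVP.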